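A: All the forecaster had were the structures, the bonds that change, the level and the medium; it saw no number of the calculation. The step as drawn is `C[C@@H:2]1[CH:7]=[C:6](c2ccccc2F)[CH2:4][C:5]1=[O:8]>>C/[CH:2]=[CH:7]/[C:6](c1ccccc1F)=[CH2:4].[C-:5]#[O+:8]`.

B: What can be read off that drawing?

A: The reactant holds a five-membered ring with a ketone. C5 carries O8 and is joined to C2 and C4. C2 bears a methyl group, C6 bears the ortho-fluorophenyl group, and a double bond joins C6 and C7. In the step C2-C5 and C4-C5 break, C2-C7 and C6-C4 rise to double bonds, C7-C6 drops to a single bond, and C5 leaves with O8 as carbon monoxide.

A: As drawn, from left to right, this step is a cheletropic loss of carbon monoxide from a cyclic ketone to a diene.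

B: How did the forecaster reason about the height of the barrier?

A: The forecaster reasoned that two carbon-carbon sigma bonds would have to be largely broken before the diene and the carbon-oxygen triple bond repaid the cost. The forecaster thought the methyl group on C2 would stabilise the partial radical or cationic character there and would lower the barrier a little. The ortho-fluorophenyl group on C6 should extend conjugation of the forming diene and should lower it further.

B: And the two breaking bonds, would they be equal?

A: The forecaster judged that they would be unequal. The more substituted C2 should let its bond to C5 stretch further, and the unsubstituted C4 should stay behind.

B: Where on the path should the saddle point sit, then?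

A: The forecaster reasoned that both bonds would be well past normal length while the diene would still be incomplete. The forecaster concluded that the transition state would be central.

B: Now the calculation. How high is the climb?

A: What follows is electronic energy at ωB97M-V/def2-TZVP on geometries from B3LYP-D3(BJ)/def2-SVP in the gas phase wherever nothing else is named, with each barrier counted from the minimum at the reactant end of the path. In the calculation, with the saddle point and the minima on both sides kept as optimised at B3LYP-D3(BJ)/def2-SVP, the barrier in electronic energy above the minimum at the reactant end of the path in the gas phase comes to 53.9 kcal/mol at B3LYP-D3(BJ)/def2-SVP, 56.5 kcal/mol at PBE0-D3(BJ)/def2-TZVP, 61.7 kcal/mol at ωB97X-D/def2-SVP, 57.5 kcal/mol at ωB97X-D/def2-TZVP and 55.6 kcal/mol at ωB97M-V/def2-TZVP. The blind forecast of 46.0 kcal/mol for the barrier in electronic energy above the minimum at the reactant end of the path at ωB97M-V/def2-TZVP//B3LYP-D3(BJ)/def2-SVP in the gas phase was 9.6 kcal/mol too low.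

B: And the far end of the path?

A: The step closes with a reaction energy in electronic energy between the minima at the two ends of the path at ωB97M-V/def2-TZVP//B3LYP-D3(BJ)/def2-SVP in the gas phase that comes to 25.3 kcal/mol.

B: What of the bond at the methyl end?

A: The optimised structures show a C2-C5 distance of 1.54 Å at the reactant end of the path and a C2-C5 distance of 2.20 Å at the transition state. The forecast of 2.25 Å for C2-C5 was 0.05 Å too long, which counts as a hit.

B: And at the unsubstituted end?

A: There the calculation has a C4-C5 distance of 1.53 Å at the reactant end of the path and a C4-C5 distance of 2.03 Å at the transition state. The forecast of 2.05 Å for C4-C5 was 0.02 Å too long, which counts as a hit.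

B: Now the bonding at the saddle point.

A: Charges are IAO charges and bond orders are Wiberg bond orders in the IAO basis, at B3LYP-D3(BJ)/def2-SVP. Around the carbonyl carbon, the bond order of C4-C5 at the transition state, 0.46, is larger than that of C2-C5, 0.36. The carbon chain of the diene shows a C2-C7 bond order of 1.43 at the transition state, a C7-C6 bond order of 1.37 and a C6-C4 bond order of 1.34. The departing group shows a C5-O8 bond order of 2.23.

B: And the charge on the departing carbon?

A: Read along the path, the calculation has C5 with a charge of 0.39 e at the reactant end of the path and C5 with a charge of 0.20 e at the transition state.

B: How far have the two breaking bonds come?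

A: C2-C5 stands at 63% of its change in bond order, and C4-C5 stands at 53% of its change in bond order. Along the path the bonds change in one stage. The two breaking bonds have made 58% of their change in bond order on average at the transition state. The blind forecast that the transition state would be central holds: the saddle point is central.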